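Groups at the reacting atoms come first. In `Clc1ccc([CH:1]=[N+:6]=[N-:7])cc1` the diazo carbon C1 carries one hydrogen and a para-chlorophenyl group, and it is double-bonded to N6, which is double-bonded to the end nitrogen N7; N6 has a formal plus charge and N7 a formal minus charge. In `CS[CH:2]=[CH2:9]`, C2 carries one hydrogen and a methylthio group, bonded through sulfur, and it is double-bonded to C9, a methylene end. The step as drawn: `Clc1ccc([CH:1]=[N+:6]=[N-:7])cc1.CS[CH:2]=[CH2:9]>>CS[C@@H:2]1[N:7]=[N:6][C@H:1](c2ccc(Cl)cc2)[CH2:9]1`. The step drawn here, read from left to right, is a 1,3-dipolar cycloaddition of a diazo compound to an alkene.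

The one product is `CS[C@@H:2]1[N:7]=[N:6][C@H:1](c2ccc(Cl)cc2)[CH2:9]1`, a neutral molecule with a five-membered ring that holds two neighbouring nitrogens. Two bonds form: C1-C9 joins the diazo carbon to the methylene end, and N7-C2 joins the end nitrogen to the sulfur-bearing carbon. C1-N6 drops to a single bond, and C9-C2 drops to a single bond. In the ring, C9 is the methylene between the carbon with the para-chlorophenyl group and the carbon with the methylthio group. C1 and C2 each carry four different groups, and the drawing gives both a defined configuration.

The comparison is of electronic energies in the gas phase; each reaction energy is taken between the separate, relaxed molecules of the two sides; both levels are run on one set of geometries, from B3LYP-D3(BJ)/def2-SVP. This step's reaction energy is -30.5 kcal/mol at B3LYP-D3(BJ)/def2-SVP and -26.0 kcal/mol at B3LYP-D3(BJ)/def2-TZVP; the shift is +4.5 kcal/mol. Over 719 counted steps of this class, the same change of level shifts the reaction energy by +4.7 kcal/mol in the median, by +3.8 kcal/mol to +6.3 kcal/mol in eight of ten; this step is among those counted and lies inside that span. As to a further step of the class, add 4.7 kcal/mol to its reaction energy at B3LYP-D3(BJ)/def2-SVP to estimate the one at B3LYP-D3(BJ)/def2-TZVP, allowing 1.6 kcal/mol, as far as that span reaches from the median; that margin is on the change of level alone. For this step the rule yields -30.5 kcal/mol plus 4.7 kcal/mol, that is -25.8 kcal/mol; the value computed at B3LYP-D3(BJ)/def2-TZVP is -26.0 kcal/mol, a gap of 0.2 kcal/mol, inside the margin. On the same geometries the more reliable ωB97M-V/def2-TZVP gives this step a reaction energy of -36.8 kcal/mol.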